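`CO[C:2]1=[N:5][C@H:1](c2ccncc2)[CH2:3]1`

Bonds to sort out, all among the atoms C1, C3, C2 and N5 of `CO[C:2]1=[N:5][C@H:1](c2ccncc2)[CH2:3]1>>CO[C:2](/[N:5]=[CH:1]/c1ccncc1)=[CH2:3]`: C3-C1 breaks, C3-C2 rises to a double bond, N5-C1 rises to a double bond, and C2-N5 drops to a single bond. As drawn, from left to right, this step is a four-electron ring opening of a 1-azetine.

Now the account, slowly, so that I can rebuild it from the drawings alone. The reactant is `COC1=N[C@H](c2ccncc2)C1`, with labels `CO[C:2]1=[N:5][C@H:1](c2ccncc2)[CH2:3]1`. Its ring has four members: C2, N5, C1 and C3, in that order around. One double bond sits inside it, C2-N5, and the other three ring bonds are single. The product is `C=C(/N=C/c1ccncc1)OC`, with labels `CO[C:2](/[N:5]=[CH:1]/c1ccncc1)=[CH2:3]`. Here the same four atoms make an open chain, C3, C2, N5, C1, with a double bond at each end and a single bond in the middle.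

Bookkeeping next. One bond breaks outright, and that is C3-C1. The other three bonds on my list join the same neighbours on both sides of the arrow and differ in order alone. No hydrogen moves: C3 carries two hydrogens in both structures, and C1 carries one in both.

Then what sits on these atoms. C2 carries the methoxy group, attached through its oxygen, on both sides of the arrow, and it has no hydrogen. C2 is also the atom shared by C3-C2 and C2-N5, so the methoxy group stands right next to both of those bonds. C1 carries the pyridine ring, joined through the ring carbon para to the ring nitrogen. C1 is shared by C3-C1 and N5-C1, so the pyridine ring stands directly on one end of the breaking bond. The other end of that bond, C3, is a plain methylene in the reactant and a terminal methylene in the product, bonded to C2. N5 has no substituent: its two neighbours are C2 and C1, in both structures. C1 is drawn as a stereocentre in the reactant, with N5, C3, the pyridine ring and a hydrogen as its four neighbours. In the product C1 has its double bond to N5, and the stereocentre is gone.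

How far a bond has come means the share that it has made of its change in Wiberg bond order between the path's two ends; energies are electronic, at B3LYP-D3(BJ)/def2-SVP, in the gas phase, counted from the minimum at the reactant end of the path. The barrier comes to 29.9 kcal/mol, the reaction energy to -0.2 kcal/mol. The saddle point has C3-C1 at 2.17 Å (bond order 0.53). The 284 steps of its class, computed alike, have a median of 46% for how far the breaking bond has come at the saddle point, and eight of ten lie between 44% and 50%; here it is 49%: this step lies at the upper edge of that span, within a point of its end. Up to a reaction energy of -6.2 kcal/mol, their median, these steps make up the more downhill half, with saddle points at a median of 45%; the other half at 47%: in this class the bonds have come less far at the saddle points of the more downhill steps; this step is of the less downhill half. Its class beside two others computed alike, in the order of their median reaction energies; each gives that median and the median of how far the bonds have come at the saddle points: 222 steps of the kind a diimide reduction of an alkene: -71.4 kcal/mol, 21%; 97 steps of the kind a transfer of two hydrogens from an amine borane to a carbonyl group: -15.3 kcal/mol, 38%; this step's own class, 284 steps: -6.2 kcal/mol, 46%. On a next step of this step's class allow for 4 points to either side of the class's median: eight of ten or more of its steps lie within that; less far the more downhill that next step is. With the geometries unchanged, a better level, ωB97M-V/def2-TZVP, gives this step a barrier of 35.3 kcal/mol and a reaction energy of +6.4 kcal/mol. In electronic energy the step is therefore uphill, not downhill. At ωB97M-V/def2-TZVP the median reaction energy for this step's class would be about -1 kcal/mol in place of -6.2 kcal/mol.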